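`O=C(C(F)(F)F)[C@H:7]1[CH:8]=[CH:1][CH2:9][C:4](=O)[O:3]1>>O=[C:4]=[O:3].O=C(C(F)(F)F)/[CH:7]=[CH:8]/[CH:1]=[CH2:9]`

`N#Cc1ccc([C@@H:7]2[CH:8]=[CH:1][CH2:9][C:4](=O)[O:3]2)cc1>>N#Cc1ccc(/[CH:7]=[CH:8]/[CH:1]=[CH2:9])cc1.O=[C:4]=[O:3]`

Each of the two reactions drawn here, read from left to right, is a retro-hetero-Diels-Alder loss of carbon dioxide from a 3,6-dihydro-2-pyranone to a diene.

One group is changed between these two structures, and it stands on C7: the trifluoroacetyl member carries a trifluoroacetyl group there, the 4-cyanophenyl member a benzene ring with a cyano group at the position opposite C7. The rest of the drawing is common to both. Each molecule is a six-membered lactone, with a ring made up of C7, C8, C1, C9, C4 and O3. C4 is the carbonyl carbon of the ring ester and O3 is the ring oxygen. C7 bears one hydrogen and the varied group and is bonded to O3 and C8. C8 and C1 share the ring double bond, and C9 is the methylene carbon between C1 and C4.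

In the reaction, two ring bonds break: C9-C4 and C7-O3. As drawn on the product side, C8-C7 rises to a double bond, C9-C1 rises to a double bond, C1-C8 drops to a single bond, and O3-C4 rises to a double bond. C7 is an atom that loses a bond, so the varied group stands directly on a reacting atom. In the trifluoroacetyl member the atom joined to C7 is the ketone carbon of the group; in the 4-cyanophenyl member it is a carbon of the benzene ring.

The ring opens into two molecules. C4, O3 and the carbonyl oxygen on C4 make up carbon dioxide. The other product is an open-chain diene running from C7 through C8 and C1 to the methylene end C9, drawn trans at C8-C7 and still carrying the varied group on C7.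

The zero of both barriers is the reactant at its lowest located minimum; one set of geometries, from B3LYP-D3(BJ)/def2-SVP, serves both kinds of energy, and the harmonic frequencies come from there too; gaps of 1.0 kcal/mol or less are left uncalled; the level B3LYP-D3(BJ)/def2-SVP and the gas phase apply to every barrier here; 298.15 K and 1 atm, ideal gas, are the conditions of the free energies.

The trifluoroacetyl member comes to a barrier of 40.0 kcal/mol in electronic energy, the 4-cyanophenyl member to one of 32.2 kcal/mol; the 4-cyanophenyl member's is the lower by 7.8 kcal/mol.

In free energy, the trifluoroacetyl member has a barrier of 37.3 kcal/mol and the 4-cyanophenyl member one of 31.3 kcal/mol: the two lie 6.0 kcal/mol apart, and the 4-cyanophenyl member has the lower barrier.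

From electronic energy to free energy the trifluoroacetyl member's barrier moves by -2.7 kcal/mol and the 4-cyanophenyl member's by -0.9 kcal/mol; the gap, the 4-cyanophenyl member's barrier less the trifluoroacetyl member's, goes from -7.8 kcal/mol to -6.0 kcal/mol: a move of 1.8 kcal/mol.

With 387 pairs of 306 reactions of this class counted, barriers move by 2.1 kcal/mol in the median, gaps by 0.5 kcal/mol, each taken without its sign; in eight of ten pairs the gap moves by 1.1 kcal/mol at most; of the 267 pairs whose gap is called in electronic energy, the order in free energy is the same in 242, the reverse in 1 and too close to call in 24; the count takes in this pair too.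

Should a further pair of this class come up, the gap in electronic energy stands for the gap in free energy, give or take 1.1 kcal/mol in eight cases of ten; the barriers themselves move at least twice as far: 2.1 kcal/mol in the median against 0.5 kcal/mol; these numbers leave aside how near the harmonic treatment comes to the truth.

This pair's gap moves by 1.8 kcal/mol, beyond the allowance of 1.1 kcal/mol; the 4-cyanophenyl member has the lower barrier in electronic energy and in free energy alike: the order holds.

How often such an estimate holds was counted on some computed cases of the class; for further cases it may hold less often.

With the geometries unchanged, a better level, ωB97M-V/def2-TZVP, gives electronic barriers of 47.1 kcal/mol for the trifluoroacetyl member and 39.5 kcal/mol for the 4-cyanophenyl member.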